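The bonds to be made and broken are named by the atom labels of the reaction as drawn: `CO[CH:3]=[C:6]=O.C[C:8](C)=[C:1]=O>>CO[C@@H:3]1[C:6](=O)[C:8](C)(C)[C:1]1=O`. As drawn, from left to right, this step is a [2+2] cycloaddition of two ketenes to a cyclobutane-1,3-dione. Two bonds form, C3-C1 and C6-C8, and each joins a carbon atom of one molecule to a carbon atom of the other. Two further bonds, C3-C6 and C8-C1, are drawn as double bonds in the reactants, and each drops to a single bond. No bond breaks outright, and every atom of the two reactants is present in the product.

One reactant is methoxyketene, `CO[CH:3]=[C:6]=O`. Its three-atom chain of cumulated double bonds runs from C3 through C6 to an oxygen atom. C3 carries a methoxy group, attached through its oxygen, and one hydrogen. C6 carries no substituent: its only partners are C3 and the oxygen atom, each joined by a double bond.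

The other reactant is dimethylketene, `C[C:8](C)=[C:1]=O`, with the same chain of cumulated double bonds running from C8 through C1 to an oxygen atom. C8 carries two methyl groups and no hydrogen. C1, like C6, carries no substituent.

The two new bonds cross between the molecules: the methoxy-bearing carbon C3 is joined to the carbonyl carbon C1, and the carbonyl carbon C6 is joined to the dimethyl-bearing carbon C8. The product, `CO[C@@H:3]1[C:6](=O)[C:8](C)(C)[C:1]1=O`, has a new four-membered carbocycle made up of C3, C6, C8 and C1. In this ring, C6 and C1 are ketone carbons separated on each side by one ring atom; C3 bears the methoxy group and its hydrogen, and C8 bears the two methyl groups.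

Both barriers count from the separated molecules, at B3LYP-D3(BJ)/def2-SVP, with geometries and harmonic frequencies of that level, as ideal gases at 298.15 K and 1 atm each; in this class two molecules meet at the saddle point. The Gibbs free energy of activation is the electronic barrier plus the changes in zero-point energy and thermal enthalpy, plus the entropy term, which is minus the temperature times the change in entropy. This reaction's barrier: 12.9 kcal/mol in electronic energy, 26.1 kcal/mol in free energy; the correction is +13.2 kcal/mol. The entropy term alone comes to +12.9 kcal/mol: at the saddle point two molecules move as one unit, and free motion has turned into vibration. 99 reactions of the class are counted: their median correction is +13.8 kcal/mol, and four of five run from +12.9 kcal/mol to +14.7 kcal/mol; here it lies inside that range. For a further reaction of the class: its electronic barrier plus 13.8 kcal/mol, margin 0.9 kcal/mol: enough in at least four of five counted reactions. Here: 12.9 kcal/mol plus 13.8 kcal/mol makes 26.7 kcal/mol, against 26.1 kcal/mol computed: 0.6 kcal/mol apart, inside the margin.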